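In `N#Cc1ccc(-c2ccc([C:8]3=[CH:6][C:2](=[O:5])[C:3](=[O:4])[O:9]3)cc2)cc1>>N#Cc1ccc(-c2ccc([C:8]([CH:6]=[C:2]=[O:5])=[O:9])cc2)cc1.[C-:3]#[O+:4]`, the substituent on C8 is a benzene ring that carries, para to C8, a second benzene ring, and this second ring bears a cyano group para to the link between them. The step drawn here, read from left to right, is a loss of carbon monoxide from a furan-2,3-dione to an alpha-oxoketene. The heterocycle of `N#Cc1ccc(-c2ccc([C:8]3=[CH:6][C:2](=[O:5])[C:3](=[O:4])[O:9]3)cc2)cc1` has five ring atoms: C8, C6, C2, C3 and O9. C8 holds the aryl substituent, is bound to the ring oxygen O9, and shares the ring's one carbon-carbon double bond with C6. C6 bears the ring's one hydrogen and is bound on its other side to C2. C2 and C3 are adjacent carbonyl carbons: C2 carries O5 and C3 carries O4. C3 has three neighbours, namely C2, O4 and O9, and no hydrogen. None of the bonds of the two benzene rings or of the cyano group is among those that change. All atoms of the reactant are drawn uncharged. Two bonds break, O9-C3 and C3-C2, and both end at C3. The ring opens there, and one molecule gives two. C3 and O4 make up the carbon monoxide `[C-:3]#[O+:4]`, drawn with a negative formal charge on C3 and a positive one on O4, and C3-O4 rises to a triple bond. In the remaining chain, O9-C8 rises to a double bond, C6-C8 drops to a single bond, and C2-C6 rises to a double bond. In `N#Cc1ccc(-c2ccc([C:8](=[O:9])[CH:6]=[C:2]=[O:5])cc2)cc1`, C8 now bears the aryl group, C6 and the carbonyl oxygen O9, C6 keeps its hydrogen, and C2 has two neighbours, C6 and O5, with a double bond to each. B3LYP-D3(BJ)/def2-SVP, gas phase, for energies, geometries and harmonic frequencies alike; in this class one molecule passes through the saddle point, and both barriers count from the reactant at its lowest located minimum. Zero-point energy is what a molecule's vibrations keep at absolute zero; a barrier takes in its change from starting point to saddle point. In electronic energy 28.2 kcal/mol, with zero-point energy 25.5 kcal/mol: this reaction's correction comes to -2.7 kcal/mol. 313 reactions counted for the class: a median correction of -2.8 kcal/mol, four in five between -3.0 kcal/mol and -2.5 kcal/mol. Among these reactions a correction of -2.8 kcal/mol brought the electronic barrier to the one with zero-point energy, within a margin of 0.3 kcal/mol, in at least four cases in five. For this reaction the median correction gives 25.4 kcal/mol, the computed barrier 25.5 kcal/mol: a gap of 0.1 kcal/mol, inside the margin.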